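Let us start at the reactant end of the path, with every bond still as drawn. You have `O=[C:7]1OC[C@:5]12[O:3][CH2:9]2`. Look at what is joined to what. C5 is a spiro centre shared by two rings. One is a four-membered lactone that holds the carbonyl carbon C7, the ring oxygen, a methylene group and C5. The other is an epoxide made of C5, O3 and the methylene carbon C9.

Now look at the product, `O=[C:7]1OC[C-:5]=[O+:3][CH2:9]1`. What has to happen to get there? C7-C9 forms. C7-C5 breaks, and C5-C9 breaks too. The carbonyl carbon leaves C5 and ends up on the methylene carbon, while C9 lets go of C5 and keeps its link to O3. The outcome is one six-membered ring in which C5 is drawn with a negative formal charge and O3 with a positive one. C5-O3 rises to a double bond in the drawing.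

That leaves you with questions. Where on the path does the transition state lie? How high is the barrier? And where does each of the three carbon-carbon bonds stand at a given point of the path?

Two conventions, and then we walk. On the words: by bond order is meant the Wiberg bond order in the IAO basis, by charge the IAO charge. On the energies: barriers are counted from the minimum at the reactant end of the path; unless something else is named they are given in electronic energy, in the gas phase, at B3LYP-D3(BJ)/def2-SVP.

Take a point on the reactant side and keep your eye on the triangle C7, C5, C9. How long is each of its three sides there? In the calculation, 24% into the stretch of the path in which the bonds change, the electronic energy at B3LYP-D3(BJ)/def2-SVP in the gas phase stands at 45.2 kcal/mol above the minimum at the reactant end of the path; C7-C9 is 2.10 Å long (bond order 0.12), C7-C5 is 1.56 Å long (0.87), C5-C9 is 1.59 Å long (0.78).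

Which bond reaches the midpoint of its own change where? For the epoxide carbon-carbon bond, C5-C9 reaches half of its change at 53% of the stretch of the path in which the bonds change. For the new bond, C7-C9 reaches half of its change at 57% of that stretch. For the lactone bond to the spiro centre, C7-C5 reaches half of its change at 65% of that stretch.

And the top of the path? The computed profile says that the transition state comes at 69% of that stretch, and judged by how far the bond changes have come, the transition state is late. Does the path show any pause on the way? The path runs in one stage.

Now move just beyond the top and look at the same three sides of the triangle again. Here 75% into the stretch of the path in which the bonds change, the electronic energy at B3LYP-D3(BJ)/def2-SVP in the gas phase stands at 75.0 kcal/mol above the minimum at the reactant end of the path; C7-C9 is 1.66 Å long (bond order 0.73), C7-C5 is 1.98 Å long (0.30), C5-C9 is 1.88 Å long (0.30).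

What does the whole climb cost? The path's own answer is a 75.4 kcal/mol barrier in electronic energy above the minimum at the reactant end of the path at B3LYP-D3(BJ)/def2-SVP in the gas phase. A second energy evaluation on the same geometries yields a 73.3 kcal/mol barrier in electronic energy above the minimum at the reactant end of the path at ωB97M-V/def2-TZVP//B3LYP-D3(BJ)/def2-SVP in the gas phase.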